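`C[Si](C)(C)O/[CH:1]=[CH:2]\[O:3][CH2:6]/[CH:8]=[CH:4]/C`

The bonds at stake are C1-C4, which forms, and O3-C6, which breaks, in `C[Si](C)(C)O/[CH:1]=[CH:2]\[O:3][CH2:6]/[CH:8]=[CH:4]/C>>C[Si](C)(C)O[C@@H:1]([C@H:4](C)[CH:8]=[CH2:6])[CH:2]=[O:3]`. The step drawn here, read from left to right, is a Claisen-type [3,3]-sigmatropic rearrangement of an allyl vinyl or allyl aryl ether, sulfide or amine. What else has to change for those two bonds to do so? The drawing settles that much. C1 carries the trimethylsilyloxy group and is doubly bonded to C2; C4 carries a methyl group and is doubly bonded to C8. Going to the product, C2-O3 rises to a double bond and C6-C8 rises to a double bond, while C1-C2 drops to a single bond and C8-C4 drops to a single bond. In the calculation, the reacting atoms form a ring of six atoms at the transition state, in the boat shape.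

The drawing leaves the height open. How high is that saddle point, and how many correct numbers can carry the name of its barrier?

A sceptic asks what any height is counted from, and in which kind of energy. Here, unless something else is named, barriers are counted from the reactant at its lowest located minimum and given in electronic energy, in the gas phase, at ωB97M-V/def2-TZVP//B3LYP-D3(BJ)/def2-SVP. The bare saddle point stands at a barrier of 31.5 kcal/mol in electronic energy above the reactant at its lowest located minimum at ωB97M-V/def2-TZVP//B3LYP-D3(BJ)/def2-SVP in the gas phase.

What becomes of that number once the vibrations enter? With the zero-point term, the calculation has a barrier of 29.9 kcal/mol in electronic energy with zero-point energy above the reactant at its lowest located minimum at ωB97M-V/def2-TZVP//B3LYP-D3(BJ)/def2-SVP in the gas phase. And with the thermal terms of enthalpy? Then the same saddle point stands at a barrier of 29.5 kcal/mol in enthalpy above the reactant at its lowest located minimum at ωB97M-V/def2-TZVP//B3LYP-D3(BJ)/def2-SVP in the gas phase.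

The free energy of activation is the difference in Gibbs free energy between the transition state and the reactant, the quantity that enters the rate constant of a step.

For this step, the harmonic treatment brings a barrier of 31.6 kcal/mol in free energy (harmonic, 1 atm) above the reactant at its lowest located minimum at ωB97M-V/def2-TZVP//B3LYP-D3(BJ)/def2-SVP in the gas phase. How much hangs on the treatment of the low modes? Handled by Grimme's scheme, the same saddle point has a barrier of 30.7 kcal/mol in free energy (low modes after Grimme, 1 atm) above the reactant at its lowest located minimum at ωB97M-V/def2-TZVP//B3LYP-D3(BJ)/def2-SVP in the gas phase.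

One choice remains to be checked: the standard state. The harmonic treatment then carries a barrier of 31.6 kcal/mol in free energy (harmonic, 1 M) above the reactant at its lowest located minimum at ωB97M-V/def2-TZVP//B3LYP-D3(BJ)/def2-SVP in the gas phase. Grimme's scheme carries a barrier of 30.7 kcal/mol in free energy (low modes after Grimme, 1 M) above the reactant at its lowest located minimum at ωB97M-V/def2-TZVP//B3LYP-D3(BJ)/def2-SVP in the gas phase.

Where does the step lead? The step has a reaction energy that comes to -16.2 kcal/mol in electronic energy between the minima at the two ends of the path at ωB97M-V/def2-TZVP//B3LYP-D3(BJ)/def2-SVP in the gas phase. It also has a reaction energy that comes to -15.6 kcal/mol in electronic energy between the minima at the two ends of the path at B3LYP-D3(BJ)/def2-SVP in the gas phase.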